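Notes to self, starting with the groups at the reacting atoms, straight from the drawing: `CC(C)/[CH:1]=[S+:5]/[O-:9].O=[N+]([O-])c1cccc([C:6]#[CH:3])c1>>CC(C)[C@H:1]1[S:5][O:9][C:6](c2cccc([N+](=O)[O-])c2)=[CH:3]1`.

As drawn, from left to right, this step is a 1,3-dipolar cycloaddition of a sulfine (a thiocarbonyl oxide) to an alkyne.

Take the sulfine, `CC(C)/[CH:1]=[S+:5]/[O-:9]`. C1 carries an isopropyl group and one hydrogen, and it is double-bonded to S5. S5 has the formal plus charge. O9, the other neighbour of S5, has the formal minus charge. The reacting unit on this side is the chain of three atoms C1, S5 and O9, with the branched carbon of the isopropyl group attached directly to C1.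

Now the alkyne, `[CH:3]#[C:6]c1cccc([N+](=O)[O-])c1`. It is a terminal alkyne: C3 is the end carbon and holds one hydrogen, while C6 is the inner carbon and is joined directly to a benzene ring. That ring carries a nitro group meta to the alkyne. None of the bonds of the ring or the nitro group changes in this step.

Two bonds form. C1-C3 joins the isopropyl-bearing carbon to the end carbon of the alkyne. O9-C6 joins the oxygen to the aryl-bearing carbon, and this is the orientation as drawn. C1-S5 drops to a single bond. C3-C6 drops to a double bond. S5-O9 is drawn as a single bond on both sides of the arrow.

The product has a new five-membered ring with sulfur and oxygen as neighbours and no formal charges there. C1 is now a stereocentre bearing isopropyl and hydrogen, C3 keeps its hydrogen, and C6 holds the aryl group and O9.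

Counted from the separated molecules: electronic energies, gas phase, geometries from B3LYP-D3(BJ)/def2-SVP throughout.

This step's barrier reads 20.0 kcal/mol at M06-2X/def2-TZVP and 20.3 kcal/mol at ωB97M-V/def2-TZVP, a move by +0.3 kcal/mol.

Among the 511 steps of its class computed alike the median move is -0.5 kcal/mol; between -1.1 kcal/mol and +0.2 kcal/mol lie eight of ten: this step lies over the upper end of that span.

Between M06-2X/def2-TZVP and ωB97M-V/def2-TZVP the class's median move is small, -0.5 kcal/mol: on a next step of this class computed alike it is the allowance that counts: 0.7 kcal/mol around the barrier at M06-2X/def2-TZVP with the median added, as in eight of ten or more of these steps.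

Held against this step: the sum, 19.5 kcal/mol, lies 0.8 kcal/mol from the barrier at ωB97M-V/def2-TZVP, 20.3 kcal/mol: outside the allowance.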